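`CC(C)(C)[C@@H:4]([F:3])[CH2:5][SiH3:8]`

C4 carries fluorine F3, a tert-butyl group and one hydrogen, and it is a stereocentre as drawn. Its neighbour C5 is a methylene carbon that carries the silyl group, with Si8 bearing three hydrogens. The reaction as drawn is `CC(C)(C)[C@@H:4]([F:3])[CH2:5][SiH3:8]>>CC(C)(C)[CH:4]=[CH2:5].[F:3][SiH3:8]`. As drawn, from left to right, this step is a four-centre beta-elimination of a 2-substituted ethylsilane. One molecule stands on the left, `CC(C)(C)[C@@H:4]([F:3])[CH2:5][SiH3:8]`, and two stand on the right: the alkene `[CH2:5]=[CH:4]C(C)(C)C`, with the tert-butyl group on C4, and the fluorosilane `[F:3][SiH3:8]`, in which Si8 is bonded to F3 and three hydrogens. On the product side, Si8-F3 is the new bond, as F3 passes from C4 to Si8. C4-F3 breaks, and Si8-C5 breaks as well, which parts the silicon fragment from the carbon chain. C5-C4 rises to a double bond, with one hydrogen left on C4 and two on C5. The alkene has no stereocentre at C4.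
Reaction energies are differences between the separate, relaxed molecules of the two sides; both levels are run on one set of geometries, from B3LYP-D3(BJ)/def2-SVP; electronic energies in the gas phase are used throughout. This step's reaction energy reads -4.8 kcal/mol at B3LYP-D3(BJ)/def2-SVP and -15.1 kcal/mol at B3LYP-D3(BJ)/def2-TZVP; that is a shift of -10.3 kcal/mol. Over 158 counted steps of this class, the median shift is -4.9 kcal/mol, with eight of ten between -9.4 kcal/mol and -3.4 kcal/mol; this step, one of those counted, lies under that span. For a further step in this class, the class's rule gives its reaction energy at B3LYP-D3(BJ)/def2-TZVP as the one at B3LYP-D3(BJ)/def2-SVP less 4.9 kcal/mol, allowing 4.5 kcal/mol, as far as that span reaches from the median; that margin is on the change of level alone. For this step the rule yields -4.8 kcal/mol less 4.9 kcal/mol, that is -9.7 kcal/mol; at B3LYP-D3(BJ)/def2-TZVP the calculation gives -15.1 kcal/mol; the difference, 5.4 kcal/mol, is outside the margin.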